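`CO[C:8](=O)[C@@:7]1(C)[CH:1]=[CH:9][C:6](c2ccccc2F)=[CH:3]1>>CO[C:8](=O)[C@@H:1]1[C:7](C)=[CH:3][C:6](c2ccccc2F)=[CH:9]1`

`CO[C:8](=O)[C@@:7]1(C)[CH:1]=[CH:9][C:6](c2cc(F)cc(F)c2)=[CH:3]1>>CO[C:8](=O)[C@@H:1]1[C:7](C)=[CH:3][C:6](c2cc(F)cc(F)c2)=[CH:9]1`

The two reactions shown share their class: either one, taken from left to right as drawn, is a [1,5]-sigmatropic shift of an acyl group around a cyclopentadiene ring.

The single change between the two structures is the group on C6: a 2-fluorophenyl group in the 2-fluorophenyl member, a 3,5-difluorophenyl group in the 3,5-difluorophenyl member. Everything else in these notes goes for both reactions, so I write it once.

Left-hand side: a five-membered carbon ring in which C7 has four single bonds, one to a methyl group and one to C8, the carbonyl carbon of the methyl ester group. Right-hand side: an isomer of that molecule, with the ester group on C1 through C8. Now C1 is the ring carbon with four single bonds, one of them to its hydrogen, and C7 is a doubly bonded ring carbon holding the methyl group.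

Bonds to keep straight: C8-C1 forms and C8-C7 breaks. In the ring, C7-C3 rises to a double bond, C9-C6 rises to a double bond, C1-C9 drops to a single bond, and C6-C3 drops to a single bond.

Where the changed group sits: on C6, on both sides. C6 is an atom of C9-C6 and of C6-C3, so the group is on an atom whose ring bonds change. C6 is no end of C8-C1 or of C8-C7: it lies two ring bonds from C7 by way of C3, and two ring bonds from C1 by way of C9.

Neither kind of energy has structures of its own: structures and harmonic frequencies are those of B3LYP-D3(BJ)/def2-SVP; lower means further towards the negative; at 1.0 kcal/mol or less apart, two reaction energies are too close to call; the reaction energies compared come from the single level B3LYP-D3(BJ)/def2-SVP, for the gas phase; either member's reaction energy is a difference between the reactant and the product, each at its lowest located minimum: right-hand side less left-hand side; in the free energies the temperature is 298.15 K and each molecule is an ideal gas at 1 atm.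

In electronic energy, -3.9 kcal/mol is computed as the reaction energy of the 2-fluorophenyl member, -4.4 kcal/mol as that of the 3,5-difluorophenyl member, 0.5 kcal/mol from each other: no lower member is named.

In free energy the 2-fluorophenyl member shows a reaction energy of -4.5 kcal/mol, the 3,5-difluorophenyl member one of -3.3 kcal/mol; the 2-fluorophenyl member's reaction energy is the lower of the two, by 1.2 kcal/mol.

On paper, the 3,5-difluorophenyl member's reaction forwards and the 2-fluorophenyl member's backwards add up to an exchange, whose energy is the 3,5-difluorophenyl member's reaction energy less the 2-fluorophenyl member's.

As the kind of energy changes, the 2-fluorophenyl member's reaction energy shifts by -0.6 kcal/mol, the 3,5-difluorophenyl member's by +1.1 kcal/mol; that takes the difference from -0.5 kcal/mol to +1.2 kcal/mol: a change of 1.7 kcal/mol.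

The count for this class covers 126 pairs built from 121 reactions: a reaction energy shifts by 0.8 kcal/mol in the median, a difference by 0.4 kcal/mol (sizes only); eight in ten differences change by 1.1 kcal/mol at most; for the 60 pairs that can be ranked in electronic energy, the ranking in free energy is the same in 49, reversed in none and too close to call in 11; this pair is one of the pairs counted for the class.

Given a further pair from this class, take the difference as it stands in electronic energy and use that value in free energy: eight pairs out of ten stay within 1.1 kcal/mol; in 49 of the 60 ranked pairs the lower member stays the same; for a single reaction energy the median shift is 0.8 kcal/mol: at least twice a difference's 0.4 kcal/mol; the 1.1 kcal/mol reflects how the differences scatter, not how accurate the harmonic treatment is.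

This pair: a change of 1.7 kcal/mol in the difference, outside the 1.1 kcal/mol that covers eight pairs in ten; and a ranking is possible in free energy (the 2-fluorophenyl member lower) but not in electronic energy.

How often such an estimate holds was counted on some computed cases of the class; for further cases it may hold less often.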